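What did the forecaster have to work with? It could see the drawn structures and the bonds that change. No number of the calculation was open to it.

The step as drawn is this: `C(CC[N:7]1CSC[C@H]1C(N[C@@H](CCc1ccccc1)/C=C/S(=O)(=O)c1ccccc1)=O)[CH2:2][Br:8]>>c1cccc(S(=O)(/C=C/[C@H](CCc2ccccc2)NC(=O)[C@H]2[N+:7]3(CCC[CH2:2]3)CSC2)=O)c1.[Br-:8]`.

What happens here is a displacement of bromide by an amine of the same chain, which closes a ring.

What do the structures show? The reactant holds a five-membered ring with one sulfur atom and one nitrogen atom. That nitrogen is N7. A chain of four carbons hangs on N7, and Br8 sits on C2 of that chain. N7-C2 forms and C2-Br8 breaks, so a second ring closes on N7. The products are a cation with its formal positive charge on N7 and a bromide anion.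

How high should the barrier be? The forecaster reasoned that in the gas phase the growing charges would be costly to separate. It thought the short tether would freeze only a few rotors. It also expected bromide to be a good leaving group with a weak bond to carbon. On the other side, the forecaster judged N7 a somewhat poor nucleophile. It argued that the neighbouring carbons would withdraw electron density from N7 and that the ring would shield it. The attack angle should also be bent away from linear by the closing ring. From this balance the forecaster inferred its figure for the barrier.

What should the two changing bonds look like at the transition state? The forecaster reasoned that charge separation would make the transition state late, so the carbon-bromine bond should be strongly stretched. It expected the forming N7-C2 bond to be fairly short, although the ring constraint should keep it from full development.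

What does the calculation say on the barrier? The geometries and energies were computed with OrbMol v2, which is a neural network potential. Barriers count from the minimum on the reactant side, as gas-phase free energy (low modes treated after Grimme, 298 K, 1 atm).

The computation yields a barrier of 28.7 kcal/mol. The blind forecast of 25.0 kcal/mol for the barrier came out 3.7 kcal/mol too low. The path started from one initial conformer.

For the step as a whole, the computed value is a reaction energy of -3.3 kcal/mol, between the two end minima, with the products still together as an ion pair.

And the two bonds? The bond orders are Wiberg values, taken from GFN2-xTB.

Take C2-Br8 now. The optimised reactant has C2-Br8 of length 1.95 Å at the reactant end. The saddle point shows a bond order of 0.54 for C2-Br8 at the saddle point and a C2-Br8 distance of 2.52 Å at the saddle. The guess of 2.55 Å for C2-Br8 was 0.03 Å too long.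

Then comes N7-C2. The optimised product has N7-C2 of length 1.52 Å in the path's last minimum. The saddle point holds a bond order of 0.33 for N7-C2 at the transition state and an N7-C2 distance of 1.99 Å in the transition structure. The forecast of 2.05 Å for N7-C2 was 0.06 Å too long. The potential approximates ωB97M-V/def2-TZVPD.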